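At the reacting carbons of `O[CH:6]=[CH2:7].C[CH2:8][CH2:1]N>>C/[CH:8]=[CH:1]/N.O[CH2:6][CH3:7]` the drawing shows a hydroxyl group on C6, a methylene end at C7, an amino group on C1 and a methyl group on C8. In this step two carbon-hydrogen bonds form, two carbon-hydrogen bonds break, a carbon-carbon single bond becomes a double bond and a carbon-carbon double bond becomes a single bond; the steps of its class, steps that start from two molecules, taken from a public data set and computed anew, all share this pattern of bonds between the same elements. Membership goes by the changing bonds and by which of them share an atom, not by what else the molecules bear; the largest member has 10 non-hydrogen atoms. The molecule holding C6 and C7 is vinyl alcohol, with C6-C7 as its double bond and one hydrogen on C6. The other molecule is propylamine, a saturated chain of three carbons: C1 holds H1 and one further hydrogen, and C8 holds H8 and one further hydrogen. Neither molecule is charged, and neither has a ring. The two hydrogens that transfer sit on neighbouring carbons of the amine, and they land on the two carbons of the vinyl alcohol double bond. C6-H1 and C7-H8 form, while H1-C1 and H8-C8 break. C1-C8 rises to a double bond and C6-C7 drops to a single bond. At the saddle point C6, C7, H8, C8, C1 and H1 form a ring of six atoms. New in the products: an enamine whose C1-C8 double bond has the amino and methyl groups drawn trans, with one hydrogen left on each of those carbons, and ethanol, where C6 now bears the former H1 and C7 is a methyl group bearing the former H8. The two barriers told here count from the separated molecules; in this class two molecules meet at the saddle point; all at B3LYP-D3(BJ)/def2-SVP in the gas phase, the geometries and harmonic frequencies too. Zero-point energy is what a molecule's vibrations keep at absolute zero; a barrier takes in its change from starting point to saddle point. -3.3 kcal/mol: that is the correction of this step, whose barrier is 45.0 kcal/mol in electronic energy and 41.7 kcal/mol with zero-point energy. Over 74 counted steps of the class: a median correction of -3.3 kcal/mol, -4.0 kcal/mol to -2.7 kcal/mol for four in five; this step's correction lies inside that range. On a further step of the class take 3.3 kcal/mol off the electronic barrier and keep a margin of 0.7 kcal/mol: that held in at least four of five counted steps. 45.0 kcal/mol less 3.3 kcal/mol leaves 41.7 kcal/mol; computed: 41.7 kcal/mol; the gap, 0.0 kcal/mol, lies inside the margin. This step's electronic barrier is better taken from ωB97M-V/def2-TZVP, which on the same geometries gives 55.1 kcal/mol.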